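Look at what is drawn: `CCC(=O)[C:7]#[N+:2][S-:8].C1C[C:3](=[O:6])CCO1>>CCC(=O)[C:7]1=[N:2][S:8][C:3]2(CCOCC2)[O:6]1`. C7 carries a carbonyl group with an ethyl group on it. N2, with its positive charge, stands between C7 and S8, and S8 has the negative charge. The second partner is a six-membered ring with one ring oxygen. In it, C3 carries the doubly bonded O6, with a methylene group on either side. Two bonds must form, C7-O6 and S8-C3. O6-C3 drops to a single bond, and C7-N2 is drawn triple in the reactant and double in the product. The step drawn here, read from left to right, is a 1,3-dipolar cycloaddition of a nitrile sulfide to a carbonyl group.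

How high is the pass between these structures, and which number deserves the name barrier? A sceptic wants the convention stated before any figure. The setting, unless another is named: electronic energy, ωB97M-V/def2-TZVP//B3LYP-D3(BJ)/def2-SVP, the gas phase, with a barrier measured from the separated molecules. On that footing the step has a 6.9 kcal/mol barrier in electronic energy above the separated molecules at ωB97M-V/def2-TZVP//B3LYP-D3(BJ)/def2-SVP in the gas phase.

Bare electronic energy treats the nuclei as motionless, so what has to be added once they vibrate? Zero-point energy is the vibrational energy that a molecule keeps even in its lowest quantum state. With that term, the step has an 8.2 kcal/mol barrier in electronic energy with zero-point energy above the separated molecules at ωB97M-V/def2-TZVP//B3LYP-D3(BJ)/def2-SVP in the gas phase. What of enthalpy? The calculation arrives at a 7.6 kcal/mol barrier in enthalpy above the separated molecules at ωB97M-V/def2-TZVP//B3LYP-D3(BJ)/def2-SVP in the gas phase. Free energy is the next thing to ask about, and it comes out as a 21.1 kcal/mol barrier in free energy (harmonic, 1 atm) above the separated molecules at ωB97M-V/def2-TZVP//B3LYP-D3(BJ)/def2-SVP in the gas phase. The treatment of the low modes needs checking as well, and here the step shows a 21.9 kcal/mol barrier in free energy (low modes after Grimme, 1 atm) above the separated molecules at ωB97M-V/def2-TZVP//B3LYP-D3(BJ)/def2-SVP in the gas phase. Does the standard state count too? The harmonic treatment now stands at a 19.2 kcal/mol barrier in free energy (harmonic, 1 M) above the separated molecules at ωB97M-V/def2-TZVP//B3LYP-D3(BJ)/def2-SVP in the gas phase. The low-mode treatment stands at a 20.0 kcal/mol barrier in free energy (low modes after Grimme, 1 M) above the separated molecules at ωB97M-V/def2-TZVP//B3LYP-D3(BJ)/def2-SVP in the gas phase.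

One doubt remains: what does the choice of method do on its own, with the structures held fixed? With the saddle point and the minima on both sides kept as optimised at B3LYP-D3(BJ)/def2-SVP, the barrier in electronic energy above the separated molecules in the gas phase comes to 4.4 kcal/mol at B3LYP-D3(BJ)/def2-SVP, 4.4 kcal/mol at B3LYP-D3(BJ)/6-31G(d), 8.2 kcal/mol at M06-2X/6-311+G(d,p), 7.7 kcal/mol at ωB97X-D/def2-SVP and 6.9 kcal/mol at ωB97M-V/def2-TZVP. How far does each one stand from the level that made the geometries? Set against B3LYP-D3(BJ)/def2-SVP, B3LYP-D3(BJ)/6-31G(d)//B3LYP-D3(BJ)/def2-SVP moves the barrier, counted from the separated molecules, by 0.0 kcal/mol: the two values count as about the same; both barriers are in electronic energy in the gas phase. Set against B3LYP-D3(BJ)/def2-SVP, M06-2X/6-311+G(d,p)//B3LYP-D3(BJ)/def2-SVP raises the barrier, counted from the separated molecules, by 3.8 kcal/mol; both barriers are in electronic energy in the gas phase. Set against B3LYP-D3(BJ)/def2-SVP, ωB97X-D/def2-SVP//B3LYP-D3(BJ)/def2-SVP raises the barrier, counted from the separated molecules, by 3.3 kcal/mol; both barriers are in electronic energy in the gas phase.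

Where does the step lead? The path shows a reaction energy that comes to -21.0 kcal/mol in electronic energy between the minima at the two ends of the path at B3LYP-D3(BJ)/def2-SVP in the gas phase. The step has a reaction energy that comes to -31.0 kcal/mol in electronic energy between the minima at the two ends of the path at ωB97M-V/def2-TZVP//B3LYP-D3(BJ)/def2-SVP in the gas phase.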